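Take the structures first: `C[N-:4][N+:1]#[C:5]c1ccc([N+](=O)[O-])cc1.C[C:2]#[CH:6]>>C[n:4]1[n:1][c:5](-c2ccc([N+](=O)[O-])cc2)[cH:6][c:2]1C`. N4 carries a methyl group and C5 carries a para-nitrophenyl ring, with N1 between them. On the other partner, C2 carries a methyl group and C6 carries a hydrogen. Two bonds must form, C5-C6 and N4-C2, and they close a ring of five atoms.

The step drawn here, read from left to right, is a 1,3-dipolar cycloaddition of a nitrile imine to an alkyne.

What could anyone say before a calculation? The forecaster reasoned that this dipole belongs among the most reactive common dipoles. It thought the nitro group would strengthen the interaction with the alkyne. It reasoned that conjugation with the aryl ring would stabilise the dipole and cost a little at the transition state. From these points it inferred a value for the barrier. The forecaster reasoned that two pi bonds would be traded for two sigma bonds and that the dipole would be consumed. It expected further stabilisation from the aromatic pyrazole ring and its conjugation with the nitroaryl group. From these points it inferred a negative reaction energy.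

What does the word barrier have to mean before any value is given? An energy needs a convention: unless something else is named, barriers are counted from the separated molecules and given in electronic energy, in the gas phase, at ωB97M-V/def2-TZVP//B3LYP-D3(BJ)/def2-SVP. The calculation finds a barrier of 6.9 kcal/mol in electronic energy above the separated molecules at ωB97M-V/def2-TZVP//B3LYP-D3(BJ)/def2-SVP in the gas phase. The blind forecast of 10.5 kcal/mol for the barrier in electronic energy above the separated molecules at ωB97M-V/def2-TZVP//B3LYP-D3(BJ)/def2-SVP in the gas phase proved 3.6 kcal/mol too high.

What do the vibrations of the nuclei add? Next stands a barrier of 7.8 kcal/mol in electronic energy with zero-point energy above the separated molecules at ωB97M-V/def2-TZVP//B3LYP-D3(BJ)/def2-SVP in the gas phase. The enthalpy of activation is the enthalpy difference between the saddle point and the starting molecules, with vibrational and thermal terms added to the electronic energy. For that quantity the count comes to a barrier of 7.3 kcal/mol in enthalpy above the separated molecules at ωB97M-V/def2-TZVP//B3LYP-D3(BJ)/def2-SVP in the gas phase.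

Free energy asks for two further choices: how the low modes are treated and which standard state applies. The harmonic treatment brings a barrier of 19.4 kcal/mol in free energy (harmonic, 1 atm) above the separated molecules at ωB97M-V/def2-TZVP//B3LYP-D3(BJ)/def2-SVP in the gas phase. Grimme's treatment of the low modes brings a barrier of 19.7 kcal/mol in free energy (low modes after Grimme, 1 atm) above the separated molecules at ωB97M-V/def2-TZVP//B3LYP-D3(BJ)/def2-SVP in the gas phase. With harmonic modes and the other standard state, the count comes to a barrier of 17.5 kcal/mol in free energy (harmonic, 1 M) above the separated molecules at ωB97M-V/def2-TZVP//B3LYP-D3(BJ)/def2-SVP in the gas phase. The same change of standard state with Grimme's treatment leads to a barrier of 17.8 kcal/mol in free energy (low modes after Grimme, 1 M) above the separated molecules at ωB97M-V/def2-TZVP//B3LYP-D3(BJ)/def2-SVP in the gas phase.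

From where should the count start? The two partners can first form a complex, and that minimum is a starting point of its own. Counted from it, the calculation has a barrier of 12.8 kcal/mol in electronic energy above the complex of the two partners at ωB97M-V/def2-TZVP//B3LYP-D3(BJ)/def2-SVP in the gas phase. The free energy from that same minimum comes to a barrier of 15.7 kcal/mol in free energy (harmonic, 1 M) above the complex of the two partners at ωB97M-V/def2-TZVP//B3LYP-D3(BJ)/def2-SVP in the gas phase.

Where does the step lead? The two sides show a reaction energy of -117.2 kcal/mol in electronic energy between the separate, relaxed molecules of the two sides at ωB97M-V/def2-TZVP//B3LYP-D3(BJ)/def2-SVP in the gas phase. The path shows a reaction energy of -111.3 kcal/mol in electronic energy between the minima at the two ends of the path at ωB97M-V/def2-TZVP//B3LYP-D3(BJ)/def2-SVP in the gas phase. The same path shows a reaction energy of -107.1 kcal/mol in electronic energy between the minima at the two ends of the path at B3LYP-D3(BJ)/def2-SVP in the gas phase. The blind forecast of -73.0 kcal/mol for the reaction energy in electronic energy between the separate, relaxed molecules of the two sides at ωB97M-V/def2-TZVP//B3LYP-D3(BJ)/def2-SVP in the gas phase proved 44.2 kcal/mol too high.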